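Notes for later. The step as drawn: `CCOC(=O)[c:1]1cc[c:5]([O:8][CH2:7][CH:9]=[CH2:2])[cH:3][cH:10]1>>CCOC(=O)[C:1]1=[CH:10][C@@H:3]([CH2:2][CH:9]=[CH2:7])[C:5](=[O:8])C=C1`. On the ring, O8 sits on C5 and the ester group sits on C1, across the ring from C5. C3 is a ring carbon with one hydrogen, right next to C5, and C10 lies between C3 and C1. O8 carries a chain: C7 is a methylene, C9 is its neighbour, and C2 is the methylene end of the C9-C2 double bond.

The step drawn here, read from left to right, is a Claisen-type [3,3]-sigmatropic rearrangement of an allyl vinyl or allyl aryl ether, sulfide or amine.

C3-C2 forms and O8-C7 breaks in the same step. Around them, C5-O8 rises to a double bond, C7-C9 rises to a double bond, and C9-C2 drops to a single bond. In the ring, C3-C5 drops to a single bond, C3-C10 drops to a single bond, and C10-C1 rises to a double bond. At the transition state, O8, C7, C9, C2, C3 and C5 form a ring of six atoms, and they lie roughly as in the boat form of cyclohexane.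

From the structures alone, the forecaster reasoned that a boat should cost more than a chair through eclipsing between the allyl methylene and the ring. It argued that the ring should pay for a partial loss of its aromatic character on the way up. It reasoned that the ester group should draw electron density out of the ring and nudge the barrier upward. For the end point, the forecaster reasoned that the lost ring stabilisation should be roughly repaid by the new carbonyl bond and the new carbon-carbon bond. It expected the dienone to lie near the reactant and slightly below it.

Now the climb itself. Barriers are counted from the reactant at its lowest located minimum; unless something else is named they are given in electronic energy, in the gas phase, at ωB97M-V/def2-TZVP//B3LYP-D3(BJ)/def2-SVP. The calculation has a barrier in electronic energy above the reactant at its lowest located minimum at ωB97M-V/def2-TZVP//B3LYP-D3(BJ)/def2-SVP in the gas phase that comes to 45.4 kcal/mol. The blind forecast of 36.0 kcal/mol for the barrier in electronic energy above the reactant at its lowest located minimum at ωB97M-V/def2-TZVP//B3LYP-D3(BJ)/def2-SVP in the gas phase came out 9.4 kcal/mol too low.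

The count can also start elsewhere, and then the optimised path shows a barrier in electronic energy above the minimum at the reactant end of the path at ωB97M-V/def2-TZVP//B3LYP-D3(BJ)/def2-SVP in the gas phase that comes to 44.8 kcal/mol.

Now the same geometries under other methods: the barrier in electronic energy above the reactant at its lowest located minimum in the gas phase, always with the saddle point and the minima on both sides as optimised at B3LYP-D3(BJ)/def2-SVP, comes to 38.5 kcal/mol at B3LYP-D3(BJ)/def2-SVP, 39.9 kcal/mol at B3LYP/6-31G(d), 47.7 kcal/mol at M06-2X/6-31G(d), 43.3 kcal/mol at ωB97X-D/6-311+G(d,p) and 45.4 kcal/mol at ωB97M-V/def2-TZVP. Taking the shifts in turn, set against B3LYP-D3(BJ)/def2-SVP, B3LYP/6-31G(d)//B3LYP-D3(BJ)/def2-SVP raises the barrier, counted from the reactant at its lowest located minimum, by 1.4 kcal/mol, both in electronic energy in the gas phase. Next, set against B3LYP-D3(BJ)/def2-SVP, M06-2X/6-31G(d)//B3LYP-D3(BJ)/def2-SVP raises the barrier, counted from the reactant at its lowest located minimum, by 9.2 kcal/mol, both in electronic energy in the gas phase. Then, set against B3LYP-D3(BJ)/def2-SVP, ωB97X-D/6-311+G(d,p)//B3LYP-D3(BJ)/def2-SVP raises the barrier, counted from the reactant at its lowest located minimum, by 4.8 kcal/mol, both in electronic energy in the gas phase.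

That leaves where the step leads. The step ends with a reaction energy in electronic energy between the minima at the two ends of the path at ωB97M-V/def2-TZVP//B3LYP-D3(BJ)/def2-SVP in the gas phase that comes to 11.8 kcal/mol. Next comes a reaction energy in electronic energy between the minima at the two ends of the path at B3LYP-D3(BJ)/def2-SVP in the gas phase that comes to 13.5 kcal/mol. The calculation also has a reaction energy in electronic energy between the separate, relaxed molecules of the two sides at ωB97M-V/def2-TZVP//B3LYP-D3(BJ)/def2-SVP in the gas phase that comes to 10.4 kcal/mol. The blind forecast of -2.0 kcal/mol for the reaction energy in electronic energy between the separate, relaxed molecules of the two sides at ωB97M-V/def2-TZVP//B3LYP-D3(BJ)/def2-SVP in the gas phase came out 12.4 kcal/mol too low.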